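The question is how high the barrier is for the cycloaddition of `COC(=O)[C:9](C#N)=[N+:7]=[N-:8]` to `[CH2:1]=[CH:3]NC(C)=O`, and how that number depends on the kind of energy and on the starting point of the count.

C9 carries an ester group and a cyano group and is bonded to N7, with N8 as the terminal nitrogen of the diazo unit. C3 carries the nitrogen of the amide group, and C1 is the methylene end of the vinyl group. Bonds C9-C1 and N8-C3 form, C9-N7 and C1-C3 each drop to a single bond, and a five-membered ring closes from C9, N7, N8, C3 and C1.

The forecaster reasoned that the amide nitrogen would make C1 the nucleophilic end and, probably mistakenly, that the two groups on C9 would make C9 the electrophilic end, which in a diazo compound is normally the terminal nitrogen, N8. It reasoned that this supposedly matched polarity would bring the barrier below that of a symmetric cycloaddition. The forecaster argued that trading two pi bonds for two new sigma bonds should make the step decidedly downhill. The two groups on C9 and the new ring were expected to trim that release somewhat.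

For what comes next, barriers are counted from the separated molecules; unless something else is named they are given in electronic energy, in the gas phase, at ωB97M-V/def2-TZVP//B3LYP-D3(BJ)/def2-SVP. The calculation finds a barrier of 21.2 kcal/mol in electronic energy above the separated molecules at ωB97M-V/def2-TZVP//B3LYP-D3(BJ)/def2-SVP in the gas phase for this step. The blind forecast of 13.0 kcal/mol for the barrier in electronic energy above the separated molecules at ωB97M-V/def2-TZVP//B3LYP-D3(BJ)/def2-SVP in the gas phase lies 8.2 kcal/mol under the calculated value. The ring `COC(=O)[C@@]1(C#N)C[C@@H](NC(C)=O)N=N1` comes with a -29.1 kcal/mol reaction energy in electronic energy between the separate, relaxed molecules of the two sides at ωB97M-V/def2-TZVP//B3LYP-D3(BJ)/def2-SVP in the gas phase. The blind forecast of -30.0 kcal/mol for the reaction energy in electronic energy between the separate, relaxed molecules of the two sides at ωB97M-V/def2-TZVP//B3LYP-D3(BJ)/def2-SVP in the gas phase lies 0.9 kcal/mol under the calculated value and counts as a hit.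

The same saddle point can now be quoted in other kinds of energy. The first correction brings a barrier of 22.9 kcal/mol in electronic energy with zero-point energy above the separated molecules at ωB97M-V/def2-TZVP//B3LYP-D3(BJ)/def2-SVP in the gas phase. Next in line stands a barrier of 21.9 kcal/mol in enthalpy above the separated molecules at ωB97M-V/def2-TZVP//B3LYP-D3(BJ)/def2-SVP in the gas phase.

The harmonic treatment comes to a barrier of 37.6 kcal/mol in free energy (harmonic, 1 atm) above the separated molecules at ωB97M-V/def2-TZVP//B3LYP-D3(BJ)/def2-SVP in the gas phase. The free energy of activation is the difference in free energy between the saddle point and the starting molecules in a chosen standard state, and it is the quantity that transition-state theory connects to the rate constant. Treating the low modes separately gives a barrier of 37.8 kcal/mol in free energy (low modes after Grimme, 1 atm) above the separated molecules at ωB97M-V/def2-TZVP//B3LYP-D3(BJ)/def2-SVP in the gas phase. The standard state is the last choice, and it brings a barrier of 35.7 kcal/mol in free energy (harmonic, 1 M) above the separated molecules at ωB97M-V/def2-TZVP//B3LYP-D3(BJ)/def2-SVP in the gas phase. With both choices made, the step shows a barrier of 35.9 kcal/mol in free energy (low modes after Grimme, 1 M) above the separated molecules at ωB97M-V/def2-TZVP//B3LYP-D3(BJ)/def2-SVP in the gas phase.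

From the complex that the two partners form the calculation arrives at a barrier of 28.5 kcal/mol in electronic energy above the complex of the two partners at ωB97M-V/def2-TZVP//B3LYP-D3(BJ)/def2-SVP in the gas phase. The same zero carries a barrier of 31.5 kcal/mol in free energy (harmonic, 1 M) above the complex of the two partners at ωB97M-V/def2-TZVP//B3LYP-D3(BJ)/def2-SVP in the gas phase.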